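`[CH2:8]=[CH:6][CH:5]=[CH2:4].C1CC1[CH:2]=[O:3]>>C1CC1[C@@H:2]1[CH2:8][CH:6]=[CH:5][CH2:4][O:3]1`

`Cl/[CH:8]=[CH:6]/[CH:5]=[CH2:4].C1CC1[CH:2]=[O:3]>>Cl[C@H:8]1[CH:6]=[CH:5][CH2:4][O:3][C@H:2]1C1CC1`

Taken from left to right as drawn, each of the two reactions is a hetero-Diels-Alder reaction of a diene with a heterodienophile.

Both reactions start from the same aldehyde, with a cyclopropyl group on C2 and C2 double-bonded to O3. On the left-hand side of the hydrogen member, that aldehyde stands beside a diene, a chain of four carbons in the order C8, C6, C5, C4, with double bonds at C8-C6 and C5-C4. On the left-hand side of the chloro member, the aldehyde stands beside the same chain with a chlorine on C8. On the right-hand side of each stands one molecule, with a six-membered ring of C2, C8, C6, C5, C4 and O3. Two bonds are new there: C8-C2 forms and C4-O3 forms, so the two end carbons of the diene are tied to the carbon and the oxygen of the aldehyde. No pair of atoms bonded on the left comes apart. C2-O3 drops to a single bond, C8-C6 drops to a single bond, C5-C4 drops to a single bond, and C6-C5 rises to a double bond. The one group changed is the one on C8: hydrogen in the hydrogen member, chlorine in the chloro member. It sits directly on an atom whose bonds change, on both sides: at the left on an end carbon of the diene, and at the right on the ring carbon joined to C2 and C6.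

What is compared throughout is the electronic reaction energy in the gas phase; structures are not part of the comparison: reactants and products are those optimised at B3LYP-D3(BJ)/def2-SVP for both levels; reaction energies are ranked with their signs, the more negative being the lower, and not ranked at 1.0 kcal/mol or less apart; both reaction energies are defined alike: the difference between the separate, relaxed molecules of the two sides, with the left-hand side subtracted.

For the reaction energy at B3LYP/def2-SVP the calculation returns -17.0 kcal/mol for the hydrogen member and -15.4 kcal/mol for the chloro member: the hydrogen member is lower in reaction energy by 1.6 kcal/mol.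

The hydrogen member has a reaction energy of -22.6 kcal/mol at B3LYP-D3(BJ)/def2-SVP, the chloro member one of -23.1 kcal/mol; the two differ by 0.5 kcal/mol: too close to call.

The difference, the chloro member's reaction energy less the hydrogen member's, is itself a reaction energy: that of a formal exchange, the chloro member's reaction run forwards and the hydrogen member's run backwards.

On going from B3LYP/def2-SVP to B3LYP-D3(BJ)/def2-SVP the reaction energy of the hydrogen member shifts by -5.6 kcal/mol, the one of the chloro member by -7.7 kcal/mol; with its sign, the difference is +1.6 kcal/mol before and -0.5 kcal/mol after the change, 2.1 kcal/mol apart.

The count for this class covers 1,499 pairs built from 1,358 reactions: a pair's difference changes by a median of 0.4 kcal/mol, against 6.8 kcal/mol for a reaction energy alone, both as sizes; in eight pairs out of ten the change is 1.3 kcal/mol or less; 1,148 pairs can be ranked at B3LYP/def2-SVP, and at B3LYP-D3(BJ)/def2-SVP the ranking is unchanged in 1,013, reversed in 6 and lost, as too close, in 129; this pair was itself counted for the class.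

If a pair is a new one of this class, estimate the difference at B3LYP-D3(BJ)/def2-SVP by the one at B3LYP/def2-SVP; eight times out of ten the two lie within 1.3 kcal/mol; the ranking is kept in 1,013 of 1,148 ranked pairs; for a single reaction energy the median shift is 6.8 kcal/mol: at least twice a difference's 0.4 kcal/mol; what is measured is the change of level, not the error of either level.

Held against that rule, this pair's difference changes by 2.1 kcal/mol, outside the rule's 1.3 kcal/mol; the ranking that can be given at B3LYP/def2-SVP, with the hydrogen member lower, is too close to call at B3LYP-D3(BJ)/def2-SVP.

How often such an estimate holds was counted on some computed cases of the class; for further cases it may hold less often.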